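Start with the drawing: `c1ccc([C:4]#[N+:1][S-:6])cc1.C=CC[CH:8]=[CH2:7]>>C=CC[C@@H:8]1[S:6][N:1]=[C:4](c2ccccc2)[CH2:7]1`. C4 bears a phenyl ring and is bonded to N1, which carries the formal positive charge; S6, on the other side of N1, carries the formal negative charge. In the other molecule C7 is a bare methylene end, while C8 carries an allyl group whose own double bond stands untouched in the product. Two bonds form, C4-C7 and S6-C8. C7-C8 drops to a single bond, and C4-N1 goes from triple to double as drawn. The product holds a five-membered ring of sulfur, nitrogen and three carbons.

As drawn, from left to right, this step is a 1,3-dipolar cycloaddition of a nitrile sulfide to an alkene.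

The forecaster judged the nitrile sulfide weakly bound and high in energy. It reasoned that the sulfur-nitrogen bond is weak and that the sulfur orbitals are diffuse and polarizable. Such a dipole should react more readily than its oxygen analogue. With an unactivated alkene the forecaster expected a barrier somewhat below the oxygen case. The forecaster reasoned that two pi bonds give way to two sigma bonds and that the dipole sheds its instability. The step should therefore be strongly exothermic, though less so than with oxygen because a carbon-sulfur bond should be weaker than a carbon-oxygen bond.

Now for energies. Here the level is ωB97M-V/def2-TZVP//B3LYP-D3(BJ)/def2-SVP in the gas phase, energies are told in electronic energy and a barrier is measured from the separated molecules, save where something else is named. For the saddle point of this step the calculation finds a barrier of 9.4 kcal/mol in electronic energy above the separated molecules at ωB97M-V/def2-TZVP//B3LYP-D3(BJ)/def2-SVP in the gas phase. The blind forecast of 10.0 kcal/mol for the barrier in electronic energy above the separated molecules at ωB97M-V/def2-TZVP//B3LYP-D3(BJ)/def2-SVP in the gas phase lies 0.6 kcal/mol over the calculated value and counts as a hit.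

Next, the other kinds of energy, one at a time. Zero-point energy is the vibrational energy a molecule keeps even at absolute zero. The first rung is a barrier of 10.3 kcal/mol in electronic energy with zero-point energy above the separated molecules at ωB97M-V/def2-TZVP//B3LYP-D3(BJ)/def2-SVP in the gas phase. The next rung is a barrier of 10.0 kcal/mol in enthalpy above the separated molecules at ωB97M-V/def2-TZVP//B3LYP-D3(BJ)/def2-SVP in the gas phase. Then the harmonic treatment gives a barrier of 21.6 kcal/mol in free energy (harmonic, 1 atm) above the separated molecules at ωB97M-V/def2-TZVP//B3LYP-D3(BJ)/def2-SVP in the gas phase. Treating the low modes after Grimme yields a barrier of 22.7 kcal/mol in free energy (low modes after Grimme, 1 atm) above the separated molecules at ωB97M-V/def2-TZVP//B3LYP-D3(BJ)/def2-SVP in the gas phase. Changing the standard state leaves a barrier of 19.7 kcal/mol in free energy (harmonic, 1 M) above the separated molecules at ωB97M-V/def2-TZVP//B3LYP-D3(BJ)/def2-SVP in the gas phase. The final rung is a barrier of 20.8 kcal/mol in free energy (low modes after Grimme, 1 M) above the separated molecules at ωB97M-V/def2-TZVP//B3LYP-D3(BJ)/def2-SVP in the gas phase.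

Now the same structures under other functionals. Level after level on the same structures (the saddle point and the minima on both sides, from B3LYP-D3(BJ)/def2-SVP), the barrier in electronic energy above the separated molecules in the gas phase reads 4.7 kcal/mol at B3LYP-D3(BJ)/def2-SVP, 9.7 kcal/mol at M06-2X/6-311+G(d,p), 6.2 kcal/mol at PBE0-D3(BJ)/def2-TZVP, 10.3 kcal/mol at ωB97X-D/6-311+G(d,p) and 9.4 kcal/mol at ωB97M-V/def2-TZVP. Taking the geometry's own level as the reference, going from B3LYP-D3(BJ)/def2-SVP to M06-2X/6-311+G(d,p)//B3LYP-D3(BJ)/def2-SVP, in electronic energy in the gas phase, raises the barrier, counted from the separated molecules, by 5.0 kcal/mol. With the same reference, going from B3LYP-D3(BJ)/def2-SVP to PBE0-D3(BJ)/def2-TZVP//B3LYP-D3(BJ)/def2-SVP, in electronic energy in the gas phase, raises the barrier, counted from the separated molecules, by 1.5 kcal/mol. And for the last comparison, going from B3LYP-D3(BJ)/def2-SVP to ωB97X-D/6-311+G(d,p)//B3LYP-D3(BJ)/def2-SVP, in electronic energy in the gas phase, raises the barrier, counted from the separated molecules, by 5.6 kcal/mol.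

Last, where the step leads. The path ends with a reaction energy of -48.5 kcal/mol in electronic energy between the minima at the two ends of the path at ωB97M-V/def2-TZVP//B3LYP-D3(BJ)/def2-SVP in the gas phase. The same ends give a reaction energy of -39.3 kcal/mol in electronic energy between the minima at the two ends of the path at B3LYP-D3(BJ)/def2-SVP in the gas phase. The step also carries a reaction energy of -54.1 kcal/mol in electronic energy between the separate, relaxed molecules of the two sides at ωB97M-V/def2-TZVP//B3LYP-D3(BJ)/def2-SVP in the gas phase. The blind forecast of -46.0 kcal/mol for the reaction energy in electronic energy between the separate, relaxed molecules of the two sides at ωB97M-V/def2-TZVP//B3LYP-D3(BJ)/def2-SVP in the gas phase lies 8.1 kcal/mol over the calculated value.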